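The forecaster could see the structures, the bonds that change, the level and the medium, and it could see no number of the calculation. So let us put on the board what it had: `COC/[CH:9]=[CH:5]/[C:4](C)(C)[O:3][C:7]#[N:6]>>COC[C@@H:9]([CH:5]=[C:4](C)C)[N:6]=[C:7]=[O:3]`.

As drawn, from left to right, this step is a [3,3]-sigmatropic rearrangement of an allylic cyanate or thiocyanate to an isocyanate or isothiocyanate.

We read the drawing together. C4 bears two methyl groups and O3, and the cyano group, C7 and N6, hangs on O3. C5 is joined to C9 by the double bond, and C9 bears the methoxymethyl group. N6-C9 forms and O3-C4 breaks. C4-C5 rises to a double bond, C5-C9 drops to a single bond, N6-C7 drops from a triple to a double bond, and C7-O3 rises to a double bond. The six atoms O3, C7, N6, C9, C5 and C4 make up the ring of the transition state.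

Now we follow the forecaster's reasoning. The forecaster reasoned that the two methyl groups on C4 would loosen O3-C4 and let it stretch further at the transition state. The forecaster reasoned that the change to the isocyanate would be strongly downhill. It expected an early transition state from that, with both partial bonds long and the geometry still close to the cyanate. The forecaster expected N6-C9 to be the longer of the two partial bonds and guessed a value for each. The forecaster expected a barrier that the tertiary centre at C4 would lower further, and it guessed a value for that too.

With that on the board, we turn to the optimised structures and begin with the nitrogen end of the ring. On the product side we find N6-C9 measuring 1.46 Å at the product end of the path, and the saddle point has N6-C9 measuring 2.57 Å at the transition state. The forecast of 2.35 Å for N6-C9 came out 0.22 Å too short. Then we cross to the oxygen end, where the calculation sets O3-C4 measuring 1.52 Å at the reactant end of the path beside O3-C4 measuring 2.14 Å at the transition state. The forecast of 2.05 Å for O3-C4 came out 0.09 Å too short, which counts as a hit.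

Distances are one view of the saddle point, and the electrons are another. Bond orders are Wiberg bond orders in the IAO basis and charges are IAO charges, at B3LYP-D3(BJ)/def2-SVP. For the two bonds on our list, the calculation gives an N6-C9 bond order of 0.13 at the transition state and an O3-C4 bond order of 0.25. On the scale of the whole change, N6-C9 stands at 14% of its change in bond order, and O3-C4 stands at 68% of its change in bond order. The two forming and breaking bonds have made 41% of their change in bond order on average. The blind forecast that the transition state would be early does not hold: the saddle point is central. We also note a synchronicity of 0.34 at the transition state. The path has a single stage, and along the path N6-C9 lags behind O3-C4.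

Around the remainder of the ring, the saddle point carries a C7-O3 bond order of 1.52 at the transition state, a C4-C5 bond order of 1.34 and an N6-C7 bond order of 2.39. The old alkene link stands at a C5-C9 bond order of 1.57. For the two heteroatoms of the ring, we start from O3 with a charge of -0.31 e at the reactant end of the path and N6 with a charge of -0.34 e. The saddle point then has O3 with a charge of -0.43 e at the transition state and N6 with a charge of -0.46 e.

That leaves the energies for the last part of the board. Energies are given in electronic energy at ωB97M-V/def2-TZVP//B3LYP-D3(BJ)/def2-SVP in the gas phase and a barrier is counted from the reactant at its lowest located minimum, unless something else is named. For the overall change we write down a reaction energy that comes to -23.2 kcal/mol in electronic energy between the reactant and the product, each at its lowest located minimum at ωB97M-V/def2-TZVP//B3LYP-D3(BJ)/def2-SVP in the gas phase. The climb to the saddle point comes out as a 16.3 kcal/mol barrier in electronic energy above the reactant at its lowest located minimum at ωB97M-V/def2-TZVP//B3LYP-D3(BJ)/def2-SVP in the gas phase. The blind forecast of 19.5 kcal/mol for the barrier in electronic energy above the reactant at its lowest located minimum at ωB97M-V/def2-TZVP//B3LYP-D3(BJ)/def2-SVP in the gas phase came out 3.2 kcal/mol too high.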